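`C[C:1]#[N+:8][O-:6].CC[C:4]#[C:7]C>>CC[c:4]1[c:1](C)[n:8][o:6][c:7]1C`

`Cl[C:1]#[N+:8][O-:6].CC[C:4]#[C:7]C>>CC[c:4]1[c:1](Cl)[n:8][o:6][c:7]1C`

As drawn, from left to right, either reaction is a 1,3-dipolar cycloaddition of a nitrile oxide to an alkyne.

In both reactions the alkyne is the same: its triple bond is C4-C7, with an ethyl group on C4 and a methyl group on C7. The other partner in both is a nitrile oxide, in which C1 is triple-bonded to N8, and N8, with a formal positive charge, carries O6, with a formal negative charge. Two bonds form, C1-C4 and O6-C7, and none breaks as drawn. The atoms C1, N8, O6, C7 and C4 close a ring of five, and the triple bonds C1-N8 and C4-C7 become bonds of that ring. One group differs: C1 carries a methyl group in the methyl member and a chlorine atom in the chloro member. That group sits directly on an atom of a new bond, C1-C4. Each product is an isoxazole with the ethyl group on C4 and the methyl group on C7; at C1, the product of the methyl member carries its methyl group and that of the chloro member its chlorine atom.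

No lower barrier is named where the two lie within 1.0 kcal/mol; a barrier means, for both members, the height above the separated molecules; the numbers compared are electronic energies in the gas phase; one set of geometries, from B3LYP-D3(BJ)/def2-SVP, serves both levels. The methyl member comes to a barrier of 13.1 kcal/mol at B3LYP-D3(BJ)/def2-SVP, the chloro member to one of 6.7 kcal/mol: the chloro member has the lower barrier, by 6.4 kcal/mol. At ωB97M-V/def2-TZVP the calculation gives 17.1 kcal/mol for the methyl member and 11.5 kcal/mol for the chloro member; the gap is 5.6 kcal/mol, and the lower barrier is the chloro member's. Set against B3LYP-D3(BJ)/def2-SVP, ωB97M-V/def2-TZVP moves the methyl member's barrier by +4.0 kcal/mol and the chloro member's by +4.8 kcal/mol; the gap between the two, counted as the chloro member's barrier less the methyl member's, changes from -6.4 kcal/mol to -5.6 kcal/mol, by 0.8 kcal/mol. Among 101 counted pairs that 82 reactions of the class form, by size, the median move is 4.2 kcal/mol for a barrier and 0.3 kcal/mol for a gap, and eight gaps of ten move by 0.8 kcal/mol or less; among the 51 pairs with a called gap at B3LYP-D3(BJ)/def2-SVP the order is the same at ωB97M-V/def2-TZVP for 43, the other way round for none and too close to call for 8; the count takes in this pair too. When a further pair of the class is taken up, the estimate of the gap at ωB97M-V/def2-TZVP is the gap at B3LYP-D3(BJ)/def2-SVP, to within 0.8 kcal/mol in eight cases of ten; the barriers themselves move at least twice as far: 4.2 kcal/mol in the median against 0.3 kcal/mol; these numbers leave aside how near either level comes to the truth. Here the gap moves by 0.8 kcal/mol, which is within the allowance of 0.8 kcal/mol; the chloro member has the lower barrier at B3LYP-D3(BJ)/def2-SVP and at ωB97M-V/def2-TZVP alike: the order holds.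

How often such an estimate holds was counted on some computed cases of the class; for further cases it may hold less often.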